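How high is the barrier for `C[CH:7]([C:5](=O)O)[CH2:9][O:1]O>>C[CH:7]=[CH2:9].O=[C:5](O)[O:1]O`, and what does its transition state look like?

The forecaster thought straight away of a concerted four-centre fragmentation. Let us go slowly through the drawing it was looking at. C7 carries the methyl group and the carboxyl carbon C5, and it is also bonded to the methylene carbon C9. C9 carries the peroxide oxygen O1, and the outer oxygen of that peroxide keeps its hydrogen. On the product side, C5 is bonded to O1 in `O=[C:5](O)[O:1]O`, while C7 and C9 are the double-bonded carbons of `[CH2:9]=[CH:7]C`. Reading the two sides against each other, you see that C7-C5 breaks, C9-O1 breaks, C5-O1 is the new bond, and C7-C9 rises to a double bond. The oxygen-oxygen linkage stays whole. The reacting atoms C5, C7, C9 and O1 form a ring of four atoms.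

Now follow the reasoning that came from this. The forecaster reasoned that a four-membered cyclic rearrangement of a saturated framework should be orbitally unfavourable and costly. It expected the groups to give only limited help. The forecaster expected the methyl group on C7 to stabilise partial positive or radical character as C7-C5 stretched. The carboxyl carbon was thought to suit an attack on the peroxide oxygen. The new double bond would get conjugative help from nothing, and that would leave a weak driving force. The forecaster judged the exchange of two sigma bonds for one carbon-oxygen sigma bond and one carbon-carbon pi bond to be neutral to somewhat uphill. It concluded that such a step should have a late transition state. Both breaking bonds would be well stretched there, and C5-O1 would be substantially formed. It guessed a figure for the barrier from these same considerations. The forecaster thought C7-C5 to be the stronger and stiffer of the two breaking bonds. It expected C9-O1 to part with greater ease. It guessed a similar extension for both, with C9-O1 slightly shorter in absolute terms because its equilibrium length should be shorter.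

With that in hand, we can turn to the calculation and take one question at a time. Barriers are counted from the minimum at the reactant end of the path; unless something else is named they are given in electronic energy, in the gas phase, at ωB97M-V/def2-TZVP//B3LYP-D3(BJ)/def2-SVP. The path has a single stage. The step carries a 10.2 kcal/mol reaction energy in electronic energy between the minima at the two ends of the path at ωB97M-V/def2-TZVP//B3LYP-D3(BJ)/def2-SVP in the gas phase.

So how high is the climb? On the geometries optimised at B3LYP-D3(BJ)/def2-SVP, the saddle point's and those of the minima on both sides, the barrier in electronic energy above the minimum at the reactant end of the path in the gas phase comes to 64.6 kcal/mol at B3LYP-D3(BJ)/def2-SVP, 69.5 kcal/mol at M06-2X/def2-TZVP and 67.4 kcal/mol at ωB97M-V/def2-TZVP. The blind forecast of 52.0 kcal/mol for the barrier in electronic energy above the minimum at the reactant end of the path at ωB97M-V/def2-TZVP//B3LYP-D3(BJ)/def2-SVP in the gas phase came out 15.4 kcal/mol too low.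

Let us look next at the bond that ties the carboxyl carbon to the chain. This bond starts from a C7-C5 distance of 1.53 Å at the reactant end of the path and reaches a C7-C5 distance of 1.96 Å at the transition state. The forecast of 2.15 Å for C7-C5 came out 0.19 Å too long.

The peroxide side comes next. The other breaking bond starts from a C9-O1 distance of 1.41 Å at the reactant end of the path and reaches a C9-O1 distance of 1.95 Å at the transition state. The forecast of 1.95 Å for C9-O1 came out exactly right, which counts as a hit.

The new bond belongs in the same account. Its saddle-point geometry has a C5-O1 distance of 1.63 Å, and the path ends with a C5-O1 distance of 1.35 Å at the product end of the path.

Lengths alone leave one question open, and for that we need one convention: by bond order is meant the Wiberg bond order in the IAO basis, by charge the IAO charge, at B3LYP-D3(BJ)/def2-SVP. The saddle point carries a C5-O1 bond order of 0.61 at the transition state, a C7-C5 bond order of 0.45 and a C9-O1 bond order of 0.37. The bond between the two chain carbons comes in with a C7-C9 bond order of 1.35. Compare the two breaking bonds: the bond order of C9-O1 at the transition state, 0.37, is smaller than that of C7-C5, 0.45. Along the path C5-O1 and C9-O1 change together.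

How far along is the whole change at that point? C5-O1 stands at 59% of its change in bond order at the transition state, C7-C5 stands at 54% of its change in bond order and C9-O1 stands at 62% of its change in bond order. The three forming and breaking bonds have made 58% of their change in bond order on average, and the calculation adds a synchronicity of 0.96 at the transition state. The blind forecast that the transition state would be late does not hold: the saddle point is central.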